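Question: for the rearrangement `C[CH:1](C#N)[CH:6](O)[C-:5]=[NH2+:8]>>C[CH:1](C#N)/[C:5]([NH2:8])=[CH:6]/O`, follow the shift of C1 along the computed path and say where the transition state lies and what the barrier is.

The bonds change within a ring of three atoms, C1, C5 and C6. In the reactant `C[CH:1](C#N)[CH:6](O)[C-:5]=[NH2+:8]`, C1 carries a methyl group and a cyano group and is bonded to C6. C6 bears the hydroxyl group and one hydrogen, and it is bonded to C5. C5 is drawn with a negative formal charge and a double bond to N8, which is drawn with the positive charge and two hydrogens. C5 has only these two neighbours.

In the product `C[CH:1](C#N)/[C:5]([NH2:8])=[CH:6]/O`, C1 with its methyl and cyano groups is bonded to C5. The bond C1-C5 forms and the bond C1-C6 breaks. The bond C5-N8 drops to a single bond, which leaves a neutral amino group on C5. The bond C5-C6 rises to a double bond, with the hydroxyl group still on C6. No hydrogen changes its place. The whole carbon group moves from one carbon atom to the neighbouring one, and both formal charges disappear.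

Three things are open. Where on the path does the transition state lie? How are the two bonds of C1 placed there, in length and in bond order? How high is the barrier, and where is the energy once C1 has arrived at C5?

Two conventions come before the numbers. Throughout, bond orders are Wiberg bond orders in the IAO basis and charges are IAO charges. For the heights, energies are given in electronic energy at B3LYP-D3(BJ)/def2-SVP in the gas phase, unless something else is named, and a barrier is counted from the minimum at the reactant end of the path.

The point to look at is the top of the profile, where C1 is held between C6 and C5, and both distances within the ring of three count. In the calculation, 43% into the stretch of the path in which the bonds change, the electronic energy at B3LYP-D3(BJ)/def2-SVP in the gas phase stands at 34.9 kcal/mol above the minimum at the reactant end of the path; C1-C5 is 2.13 Å long (bond order 0.32), C1-C6 is 2.09 Å long (0.41). As for its place, the transition state comes at 43% of the stretch of the path in which the bonds change, and judged by how far the bond changes have come, the transition state is central. How far along is each of the two bonds when it has changed by one part in two? The bond orders along the path show that C1-C6 is half changed at 39% of the stretch of the path in which the bonds change, while C1-C5 is half changed at 55% of that stretch. On the course as a whole, the path runs in one stage.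

The height of this point is the barrier of the step. The geometry's own level yields a barrier of 34.9 kcal/mol in electronic energy above the minimum at the reactant end of the path at B3LYP-D3(BJ)/def2-SVP in the gas phase. Single-point energies on the same geometries yield a barrier of 39.3 kcal/mol in electronic energy above the minimum at the reactant end of the path at ωB97M-V/def2-TZVP//B3LYP-D3(BJ)/def2-SVP in the gas phase.

What remains is the product end of the stretch. There the things to look at are the length of the contact between C1 and C5, what is left between C1 and C6, and the energy against the starting minimum. At that end, 98% into the stretch of the path in which the bonds change, the electronic energy at B3LYP-D3(BJ)/def2-SVP in the gas phase stands at 0.6 kcal/mol below the minimum at the reactant end of the path; C1-C5 is 1.59 Å long (bond order 0.89), C1-C6 is 2.29 Å long (0.03).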